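On the left of `CO[C:2]([CH:4]=[CH2:6])=[CH2:7].Clc1ccccc1[CH:1]=[O:3]>>CO[C:2]1=[CH:4][CH2:6][C@@H:1](c2ccccc2Cl)[O:3][CH2:7]1`, a methoxy group sits on C2, the carbon that also bears the methylene end C7 and the carbon C4, and C4 carries the methylene end C6. In the second molecule the carbonyl carbon C1 carries a benzene ring with a chlorine on the ring position next to C1, and O3 is the carbonyl oxygen. As drawn, from left to right, this step is a hetero-Diels-Alder reaction of a diene with a heterodienophile. Two bonds form, C6-C1 and C7-O3, and a six-membered ring closes. As drawn, C4-C2 rises to a double bond, while C6-C4, C2-C7 and C1-O3 each drop to a single bond.

The forecaster reasoned that a carbonyl pi bond was a poor dienophile beside activated alkenes, so that the barrier should stand above that of a good all-carbon dienophile. The forecaster argued that two new sigma bonds would be paid for with one carbon-carbon pi bond and one carbon-oxygen pi bond. The strong carbonyl pi bond was expected to make the step release less energy than an all-carbon cycloaddition, yet it judged the step to stay downhill.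

For the numbers that come next, the level is ωB97M-V/def2-TZVP//B3LYP-D3(BJ)/def2-SVP in the gas phase, the energies are given in electronic energy and a barrier is counted from the separated molecules, unless something else is named. The transition state computed for this step is the exo one; the endo one lies lower in energy. The calculation gives a 30.1 kcal/mol barrier in electronic energy above the separated molecules at ωB97M-V/def2-TZVP//B3LYP-D3(BJ)/def2-SVP in the gas phase. The blind forecast of 25.0 kcal/mol for the barrier in electronic energy above the separated molecules at ωB97M-V/def2-TZVP//B3LYP-D3(BJ)/def2-SVP in the gas phase was 5.1 kcal/mol too low.

The same saddle point can be quoted in other kinds of energy. The first step away from the bare value brings a 31.7 kcal/mol barrier in electronic energy with zero-point energy above the separated molecules at ωB97M-V/def2-TZVP//B3LYP-D3(BJ)/def2-SVP in the gas phase. The enthalpy of activation is the difference in heat content between the transition state and its reactants, which takes in zero-point and thermal energy and the pressure-volume term. This step has a 30.9 kcal/mol barrier in enthalpy above the separated molecules at ωB97M-V/def2-TZVP//B3LYP-D3(BJ)/def2-SVP in the gas phase. Free energy in its harmonic form comes to a 45.0 kcal/mol barrier in free energy (harmonic, 1 atm) above the separated molecules at ωB97M-V/def2-TZVP//B3LYP-D3(BJ)/def2-SVP in the gas phase, and the change of standard state gives a 43.1 kcal/mol barrier in free energy (harmonic, 1 M) above the separated molecules at ωB97M-V/def2-TZVP//B3LYP-D3(BJ)/def2-SVP in the gas phase. With the low modes treated after Grimme, the step shows a 46.1 kcal/mol barrier in free energy (low modes after Grimme, 1 atm) above the separated molecules at ωB97M-V/def2-TZVP//B3LYP-D3(BJ)/def2-SVP in the gas phase. The change of standard state then yields a 44.2 kcal/mol barrier in free energy (low modes after Grimme, 1 M) above the separated molecules at ωB97M-V/def2-TZVP//B3LYP-D3(BJ)/def2-SVP in the gas phase.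

Every barrier up to here counts from the separated molecules. The two partners also form a complex at the reactant end of the path, and from that minimum the step has a 34.8 kcal/mol barrier in electronic energy above the complex of the two partners at ωB97M-V/def2-TZVP//B3LYP-D3(BJ)/def2-SVP in the gas phase. From the complex, the Grimme treatment gives a 37.4 kcal/mol barrier in free energy (low modes after Grimme, 1 atm) above the complex of the two partners at ωB97M-V/def2-TZVP//B3LYP-D3(BJ)/def2-SVP in the gas phase. Counted from the complex of the two partners the barrier in electronic energy at B3LYP-D3(BJ)/def2-SVP in the gas phase is 6.8 kcal/mol higher than counted from the separated molecules. The depth of the complex is no sharp number here: in a double-zeta basis close partners borrow each other's basis functions, and that lowers both the complex and the transition state by a few kcal/mol against the separated molecules.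

Where does the step lead? The path has a reaction energy of -16.7 kcal/mol in electronic energy between the minima at the two ends of the path at ωB97M-V/def2-TZVP//B3LYP-D3(BJ)/def2-SVP in the gas phase. It also has a reaction energy of -12.9 kcal/mol in electronic energy between the minima at the two ends of the path at B3LYP-D3(BJ)/def2-SVP in the gas phase. The two sides show a reaction energy of -26.2 kcal/mol in electronic energy between the separate, relaxed molecules of the two sides at ωB97M-V/def2-TZVP//B3LYP-D3(BJ)/def2-SVP in the gas phase. The blind forecast of -20.0 kcal/mol for the reaction energy in electronic energy between the separate, relaxed molecules of the two sides at ωB97M-V/def2-TZVP//B3LYP-D3(BJ)/def2-SVP in the gas phase was 6.2 kcal/mol too high.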